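In the reactant `C[C:4](C)([CH:1]=O)[C:3]1(C)C[CH2:6]1`, C4 is a quaternary carbon: it carries two methyl groups and the formyl carbon C1, and it is bonded to C3. C3 in turn carries a methyl group and belongs to a three-membered ring of carbons, and C6 is one of the two methylene carbons of that ring. The formyl group stands next to the ring and is no part of it. In the product `C[C:4](C)=[C:3](C)C[CH2:6][CH:1]=O` the ring is gone: C1 is bonded to C6 at the end of an open chain, and C3 and C4 share a double bond that bears three methyl groups. Reading from one drawing to the other, C6-C1 forms, C3-C6 breaks, C4-C1 breaks and C3-C4 rises to a double bond. The formyl group has moved from C4 to C6, and the ring has opened. The calculation locates a saddle point for this change, at which the reacting atoms form a ring of four atoms.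

The saddle point and the minima on both sides were optimised at B3LYP-D3(BJ)/def2-SVP, and every other level named here is a single point on those structures. How high is this saddle point at each level? How far apart do the levels put it? What does the dispersion term contribute?

Energies are given in electronic energy at B3LYP-D3(BJ)/def2-SVP in the gas phase, unless something else is named, and a barrier is counted from the minimum at the reactant end of the path. For the dispersion term, at B3LYP-D3(BJ)/def2-SVP, in electronic energy, the D3(BJ) dispersion term moves the barrier, counted from the minimum at the reactant end of the path, by 0.3 kcal/mol, which counts as about the same. The other single point on these structures carries a shift of its own: going from B3LYP-D3(BJ)/def2-SVP to ωB97M-V/def2-TZVP//B3LYP-D3(BJ)/def2-SVP, in electronic energy in the gas phase, raises the barrier, counted from the minimum at the reactant end of the path, by 3.1 kcal/mol.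

What, then, is the height of the barrier itself? Keeping the structures of the saddle point and of the minima on both sides as B3LYP-D3(BJ)/def2-SVP gave them, the barrier in electronic energy above the minimum at the reactant end of the path in the gas phase is 55.5 kcal/mol at B3LYP-D3(BJ)/def2-SVP, 55.8 kcal/mol at B3LYP/def2-SVP and 58.5 kcal/mol at ωB97M-V/def2-TZVP.

Where does the product end of the path lie relative to the reactant end? The two minima as optimised give a -7.4 kcal/mol reaction energy in electronic energy between the minima at the two ends of the path at B3LYP-D3(BJ)/def2-SVP in the gas phase. The first single point on them comes to a -9.0 kcal/mol reaction energy in electronic energy between the minima at the two ends of the path at B3LYP/def2-SVP//B3LYP-D3(BJ)/def2-SVP in the gas phase. The remaining single point on the same two structures comes to a -4.2 kcal/mol reaction energy in electronic energy between the minima at the two ends of the path at ωB97M-V/def2-TZVP//B3LYP-D3(BJ)/def2-SVP in the gas phase.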